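Let us begin with what the four paths share. You have the same two molecules every time: the diene `Cl[C:1]1=[CH:5]CC[CH:7]=[CH:2]1` and the nitroalkene `O=[N+]([O-])[CH:6]=[CH2:3]`. Look at the diene. The chlorine stands on C1, and the two ends of the conjugated unit are C5 and C7, joined on the other side by a chain of two methylene groups. In the nitroalkene, C6 bears the nitro group and C3 is the methylene end. In every path the reacting atoms form a ring of six atoms at the transition state, C1-C2 rises to a double bond while C1-C5, C2-C7 and C3-C6 drop to single bonds, and the product is a bicyclic nitro compound with the chlorine on its remaining double bond.

Where is the fork? It lies in which end of the nitroalkene meets which end of the diene. In the two para paths the new bonds are C5-C3 and C7-C6, as in `Cl[C:1]1=[CH:5]CC[CH:7]=[CH:2]1.O=[N+]([O-])[CH:6]=[CH2:3]>>O=[N+]([O-])[C@H:6]1[C@@H:7]2CC[C@@H:5]([C:1](Cl)=[CH:2]2)[CH2:3]1`. In the two meta paths the new bonds are C5-C6 and C7-C3, as in `Cl[C:1]1=[CH:5]CC[CH:7]=[CH:2]1.O=[N+]([O-])[CH:6]=[CH2:3]>>O=[N+]([O-])[C@H:6]1[C@H:5]2CC[C@H:7]([CH:2]=[C:1]2Cl)[CH2:3]1`. Each of these pairings comes in an endo and an exo form, which gives four products, among them `O=[N+]([O-])[C@@H]1C[C@H]2CC[C@@H]1C=C2Cl` and `O=[N+]([O-])[C@H]1C[C@H]2CC[C@@H]1C=C2Cl`. You now have three questions. How evenly do the two new bonds close in each transition state? How high is each barrier? And how far apart do the four barriers lie?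

A word on terms: by bond order is meant the Wiberg bond order in the IAO basis, at B3LYP-D3(BJ)/def2-SVP. Take the endo para path. Its saddle point has C5-C3 at 2.13 Å and C7-C6 at 2.47 Å at the transition state of the endo para path. How far has each bond come? C5-C3 stands at 42% of its change in bond order, and C7-C6 stands at 23% of its change in bond order. On the order of the two, at the transition state of the endo para path, C5-C3 is further along than C7-C6.

Now the exo meta path, where the partners are swapped. Here C7-C3 at the transition state of the exo meta path, 2.16 Å, is shorter than C5-C6, 2.41 Å. In terms of bond order, C5-C6 stands at 27% of its change in bond order at the transition state of the exo meta path, and C7-C3 stands at 40% of its change in bond order.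

The exo para path returns to the pairing you met at the start. The optimised structure has C5-C3 at 2.08 Å and C7-C6 at 2.54 Å at the transition state of the exo para path. C5-C3 stands at 45% of its change in bond order, and C7-C6 stands at 22% of its change in bond order. As for the sequence, at the transition state of the exo para path, C7-C6 is less advanced than C5-C3.

That leaves the endo meta path, where C5-C6 at the transition state of the endo meta path, 2.40 Å, is longer than C7-C3, 2.17 Å. C5-C6 stands at 26% of its change in bond order at the transition state of the endo meta path, and C7-C3 stands at 38% of its change in bond order. Where along the way do these saddle points stand? In the calculation, the transition state is early in all four paths.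

Now you need energies, and a convention for them: what follows is electronic energy at ωB97M-V/def2-TZVP on geometries from B3LYP-D3(BJ)/def2-SVP in the gas phase wherever nothing else is named, with each barrier counted from the separated molecules. The endo para path has a barrier of 14.5 kcal/mol in electronic energy above the separated molecules at ωB97M-V/def2-TZVP//B3LYP-D3(BJ)/def2-SVP in the gas phase on the endo para path. The exo meta path comes to a barrier of 16.6 kcal/mol in electronic energy above the separated molecules at ωB97M-V/def2-TZVP//B3LYP-D3(BJ)/def2-SVP in the gas phase on the exo meta path. The exo para path shows a barrier of 15.3 kcal/mol in electronic energy above the separated molecules at ωB97M-V/def2-TZVP//B3LYP-D3(BJ)/def2-SVP in the gas phase on the exo para path. For the endo meta path the computed value is a barrier of 15.9 kcal/mol in electronic energy above the separated molecules at ωB97M-V/def2-TZVP//B3LYP-D3(BJ)/def2-SVP in the gas phase on the endo meta path. How wide is the spread? The four values span a range of 2.1 kcal/mol between the lowest and the highest value of the barrier in electronic energy above the separated molecules at ωB97M-V/def2-TZVP//B3LYP-D3(BJ)/def2-SVP in the gas phase in the series.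

Do the products tell the paths apart? Here is the row, in rising order of the reaction energy in electronic energy between the separate, relaxed molecules of the two sides at ωB97M-V/def2-TZVP//B3LYP-D3(BJ)/def2-SVP in the gas phase: the exo para path, -43.9 kcal/mol, and the endo para path, -43.5 kcal/mol, and the exo meta path, -43.3 kcal/mol, and the endo meta path, -42.9 kcal/mol, about the same.

Set the paths side by side, one pair at a time. For the change of pairing within the endo form, from the endo para path to the endo meta path the barrier in electronic energy above the separated molecules at ωB97M-V/def2-TZVP//B3LYP-D3(BJ)/def2-SVP in the gas phase goes up by 1.4 kcal/mol, from 14.5 kcal/mol to 15.9 kcal/mol. Between the two exo forms, the barrier in electronic energy above the separated molecules at ωB97M-V/def2-TZVP//B3LYP-D3(BJ)/def2-SVP in the gas phase on the exo meta path, 16.6 kcal/mol, is higher than that on the exo para path, 15.3 kcal/mol. What about the two para paths? There the barrier in electronic energy above the separated molecules at ωB97M-V/def2-TZVP//B3LYP-D3(BJ)/def2-SVP in the gas phase of the exo para path and that of the endo para path lie 0.8 kcal/mol apart, which counts as about the same. And the verdict is that the endo para path and the exo para path lie too close to name a winner.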